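`C[N:4]1C[C:7]1([OH:8])[CH:11]=[O:6].C=[CH2:10]`

Let us draw the ring of reacting atoms at the saddle point: it has eight members, and we go round it as N4, C7, O8, H8, O6, C11, H10, C10 and back to N4. The two molecules that supply these atoms are `C[N:4]1C[C:7]1([OH:8])[CH:11]=[O:6]` and `C=[CH2:10]`, and what comes out is `C=[CH:10][N:4](C)C[C:7](=[O:8])[CH2:11][OH:6]`.

We read the changes off the drawings. In the starting amine, N4 and C7 share a three-membered ring, and C7 also carries the hydroxyl group and the aldehyde carbon C11. N4-C7 breaks, and that small ring is gone in the product. N4 finds a new partner on the alkene: N4-C10 forms, while C10-H10 breaks. The hydrogen that leaves the alkene lands on the aldehyde carbon, where C11-H10 forms. On the oxygen side, O8-H8 breaks and O6-H8 forms. C7-O8 rises to a double bond, and C11-O6 drops to a single bond. So three bonds form, three break, and the carbonyl group has changed places from C11 to C7.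

That is a great deal of traffic for one step, with two hydrogens in motion. How high is the barrier for it? And how does that number depend on the level that we name beside it?

We fix our convention before any energy goes on the board: the level is B3LYP-D3(BJ)/def2-SVP in the gas phase and the energies are given in electronic energy, unless something else is named; a barrier is counted from the separated molecules. At the geometry's own level we write down a barrier of 48.2 kcal/mol in electronic energy above the separated molecules at B3LYP-D3(BJ)/def2-SVP in the gas phase.

What is the share of the dispersion term in that number? With the term left out we have a barrier of 54.7 kcal/mol in electronic energy above the separated molecules at B3LYP/def2-SVP//B3LYP-D3(BJ)/def2-SVP in the gas phase. Put as a difference, at B3LYP-D3(BJ)/def2-SVP, in electronic energy, the D3(BJ) dispersion term lowers the barrier, counted from the separated molecules, by 6.5 kcal/mol.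

Now we keep the same optimised structures and take single points at the two other levels. The next entry on the board is a barrier of 59.0 kcal/mol in electronic energy above the separated molecules at M06-2X/def2-TZVP//B3LYP-D3(BJ)/def2-SVP in the gas phase. Against our starting value, in electronic energy in the gas phase, the change from B3LYP-D3(BJ)/def2-SVP to M06-2X/def2-TZVP//B3LYP-D3(BJ)/def2-SVP raises the barrier, counted from the separated molecules, by 10.8 kcal/mol.

The remaining level yields a barrier of 60.5 kcal/mol in electronic energy above the separated molecules at ωB97M-V/def2-TZVP//B3LYP-D3(BJ)/def2-SVP in the gas phase. For this entry, in electronic energy in the gas phase, the change from B3LYP-D3(BJ)/def2-SVP to ωB97M-V/def2-TZVP//B3LYP-D3(BJ)/def2-SVP raises the barrier, counted from the separated molecules, by 12.3 kcal/mol.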